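`FC(F)[CH2:5][OH:3].C/[N:6]=[CH:2]/C1OCCO1>>FC(F)[CH:5]=[O:3].C[NH:6][CH2:2]C1OCCO1`

`COC[CH2:5][OH:3].C/[N:6]=[CH:2]/C1OCCO1>>COC[CH:5]=[O:3].C[NH:6][CH2:2]C1OCCO1`

The two reactions drawn here belong to one class: read from left to right, each is an uncatalysed transfer of two hydrogens from an alcohol to an imine.

The difluoromethyl member and the methoxymethyl member start from one and the same imine, with a methyl group on N6 and a double bond between N6 and C2. That imine also carries a five-membered ring holding two oxygen atoms, a dioxolane. The ring is bonded to C2 through its carbon between the two oxygens, and neither the ring nor the methyl group on N6 changes in the reaction as drawn. The partner in each member is a primary alcohol, with H3 on O3 and H5 on C5. The bond changes are common to both members: H5-C2 and H3-N6 form, H5-C5 and O3-H3 break. C5-O3 rises to a double bond, and C2-N6 drops to a single bond. The one group that differs is bonded directly to C5, a reacting atom that gives up H5: it is a difluoromethyl group in the difluoromethyl member and a methoxymethyl group in the methoxymethyl member. The products are an aldehyde with C5 as its carbonyl carbon, difluoroacetaldehyde or methoxyacetaldehyde, and, in both members, one amine, in which N6 carries the former H3 and C2 carries the former H5.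

Both kinds of energy are computed on one set of geometries, optimised at B3LYP-D3(BJ)/def2-SVP, with the harmonic frequencies from there; every barrier below is computed at B3LYP-D3(BJ)/def2-SVP in the gas phase; a barrier means, for both members, the height above the separated molecules; two barriers that lie 1.0 kcal/mol or less apart count as too close to call; a free energy here means 298.15 K and an ideal gas at 1 atm for every molecule; from two separated molecules a barrier in free energy also counts the free motion that is lost when the two move as one at the saddle point, which the electronic energy leaves out.

The barriers in electronic energy are 15.2 kcal/mol for the difluoromethyl member and 19.6 kcal/mol for the methoxymethyl member: the difluoromethyl member has the lower barrier, by 4.4 kcal/mol.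

For the difluoromethyl member the barrier in free energy is 26.7 kcal/mol, for the methoxymethyl member it is 29.6 kcal/mol: the two lie 2.9 kcal/mol apart, and the difluoromethyl member has the lower barrier.

Between electronic energy and free energy the two barriers move by +11.5 kcal/mol (the difluoromethyl member) and +10.0 kcal/mol (the methoxymethyl member); the gap, the methoxymethyl member's barrier less the difluoromethyl member's, goes from +4.4 kcal/mol to +2.9 kcal/mol: a move of 1.5 kcal/mol.

Over 192 counted pairs, made of 189 reactions of this class, barriers move by 10.4 kcal/mol in the median, gaps by 0.4 kcal/mol, each taken without its sign; in eight of ten pairs the gap moves by 1.0 kcal/mol at most; 103 of the pairs have a gap that is called in electronic energy: in free energy the order is kept in 88 of these, turned round in none and too close to call in 15; the class's count takes in this pair too.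

Should a further pair of this class come up, the gap in free energy is estimated as the gap in electronic energy, plus or minus 1.0 kcal/mol in eight cases of ten; against a gap's 0.4 kcal/mol, a barrier's own median move is 10.4 kcal/mol: twice as much or more; the 1.0 kcal/mol comes from the spread of the gaps' moves and says nothing of the error of the harmonic treatment.

For this pair the gap's move is 1.5 kcal/mol: beyond the 1.0 kcal/mol that covers eight cases of ten; and the order stands: the lower barrier is the difluoromethyl member's in electronic energy and in free energy.

How often such an estimate holds was counted on some computed cases of the class; for further cases it may hold less often.

Outside that comparison, on the same geometries, the more reliable ωB97M-V/def2-TZVP gives electronic barriers of 28.1 kcal/mol for the difluoromethyl member and 31.4 kcal/mol for the methoxymethyl member.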